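The bonds to be made and broken stand in this drawing, `O=[c:9]1[o:1][c:2](-c2ccccc2)[n:3][n:6]1-c1ccoc1>>O=[C:9]=[O:1].c1ccc([C:2]#[N+:3][N-:6]c2ccoc2)cc1`. The step drawn here, read from left to right, is a loss of carbon dioxide from a 1,3,4-oxadiazol-2(3H)-one to a nitrile imine. The two bonds that have to break are C2-O1 and N6-C9, and the list of bonds to be made is empty. The reactant is a neutral five-membered ring of one oxygen, two nitrogens and two carbons. C9 is the carbonyl carbon: it holds the exocyclic oxygen and is bonded to the ring oxygen O1 and the ring nitrogen N6. O1 links C9 to C2. C2 carries a phenyl group and has a double bond to N3 as drawn. N3 is bonded to N6, and N6 carries a furan ring, joined through a carbon that has no bond to the furan oxygen. None of the five ring atoms carries a hydrogen. Breaking C2-O1 and N6-C9 gives two molecules. One holds C9, O1 and the exocyclic oxygen: this is carbon dioxide, where C9-O1 rises to a double bond. The other is an open chain of C2, N3 and N6, with the phenyl group at the C2 end and the furan ring at the N6 end. In that chain, C2-N3 is drawn as a triple bond, N3 bears a formal positive charge and N6 a formal negative charge. C2 and N6 each have three neighbours in the reactant and two in this product.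

Every structure stays as optimised in the gas phase; a solvent model changes the energy alone; all barriers rest on electronic energies from B3LYP-D3(BJ)/def2-SVP; every barrier is taken from the reactant at its lowest located minimum. For this step a barrier of 53.2 kcal/mol in the gas phase stands beside one of 49.8 kcal/mol in a conductor-like polarizable continuum model of acetonitrile, and the shift is -3.4 kcal/mol. In the class as counted, 111 steps, the shift of the barrier has -4.0 kcal/mol as its median and -5.4 kcal/mol to -2.7 kcal/mol as the span of eight in ten; this step, itself counted, lies within that span. Turning to a further step of this class, the estimate of the barrier in the conductor-like model of acetonitrile is the value in the gas phase less 4.0 kcal/mol; the margin that goes with the estimate is 1.4 kcal/mol (so far does the span reach from its median); that margin is on the change of medium alone. Carried out on this step, the rule gives 53.2 kcal/mol less 4.0 kcal/mol, that is 49.2 kcal/mol, while the conductor-like model of acetonitrile gives 49.8 kcal/mol; the gap, 0.6 kcal/mol, lies inside the margin; with nothing taken off the gap would be 3.4 kcal/mol. This step's gas-phase barrier is better taken from ωB97M-V/def2-TZVP, which on the same geometries gives 60.3 kcal/mol.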